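Notes to self on the ring closure of `[H]/[N:1]=[CH:3]\[C:5](C)=[C:6]=C` to `C=[C:6]1[NH:1][CH:3]=[C:5]1C`.

The ring in which everything happens has four atoms: N1, C3, C5 and C6. In the reactant they form an open chain. N1 is double-bonded to C3 and carries a hydrogen, C3 is single-bonded to C5, and C5 is double-bonded to C6. C5 also carries a methyl group. C6 is the middle carbon of the allene unit, so it holds a second double bond to a terminal methylene carbon outside the chain. In the product N1 and C6 are joined, which gives a four-membered ring, and the outer methylene stays on C6 as a double bond pointing out of the ring skeleton as drawn.

Bookkeeping from the drawn structures. N1-C6 forms. C5-C6 drops to a single bond. C5-C3 rises to a double bond. C3-N1 drops to a single bond. One new bond, none broken outright, and three bonds that swap their order around the chain. The hydrogen on N1 stays where it is.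

Questions I want answered while walking along the path. How long is N1-C6 at each stop, and how much bond is there? Where on the path does the transition state lie? How high is the top? Does the path show any stop on the way?

Conventions before any number: by bond order is meant the Wiberg bond order in the IAO basis, by charge the IAO charge. For the energies, the level is B3LYP-D3(BJ)/def2-SVP in the gas phase and the energies are given in electronic energy, unless something else is named; a barrier is counted from the minimum at the reactant end of the path.

Start on the reactant side and look at the gap between the two chain ends, N1 and C6. In the calculation, at 27% of the stretch of the path in which the bonds change the electronic energy at B3LYP-D3(BJ)/def2-SVP in the gas phase is 41.4 kcal/mol above the minimum at the reactant end of the path, with N1-C6 at 2.19 Å (bond order 0.33).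

Next thing to look for is the top itself. On its location, the transition state lies at 43% of the stretch of the path in which the bonds change. Judged by how far the bond changes have come, the transition state is central. For the new bond alone, N1-C6 reaches half of its change at 42% of the stretch of the path in which the bonds change. As for the overall shape, the path runs in one stage.

Now the height. The path's own top corresponds to a barrier of 46.5 kcal/mol in electronic energy above the minimum at the reactant end of the path at B3LYP-D3(BJ)/def2-SVP in the gas phase. A single-point check on the same geometries returns a barrier of 46.7 kcal/mol in electronic energy above the minimum at the reactant end of the path at ωB97M-V/def2-TZVP//B3LYP-D3(BJ)/def2-SVP in the gas phase.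

Last stop is on the product side of the top. What to look at here is again the N1-C6 distance and its bond order, now that the four atoms form a closed ring, along with the energy still left above the starting minimum. The computed path shows that at 76% of the stretch of the path in which the bonds change the electronic energy at B3LYP-D3(BJ)/def2-SVP in the gas phase is 29.4 kcal/mol above the minimum at the reactant end of the path, with N1-C6 at 1.77 Å (bond order 0.88).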